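`COc1ccc([C:8](=[O:2])[N:3](C)[SiH3:9])cc1`

Si9-O2 has to be made and Si9-N3 broken in `COc1ccc([C:8](=[O:2])[N:3](C)[SiH3:9])cc1>>COc1ccc(/[C:8]([O:2][SiH3:9])=[N:3]\C)cc1`. The step drawn here, read from left to right, is a 1,3-shift of a silyl group from nitrogen to oxygen. The reactant is an amide of para-methoxybenzoic acid. Its carbonyl carbon, C8, carries the aryl ring, a double bond to O2 and a single bond to N3. The amide nitrogen N3 bears three groups: C8, a methyl group and the silyl group. Si9 carries three hydrogens, and N3 is its one link to the rest of the molecule. O2 is bonded to C8 alone. As drawn, Si9, N3, C8 and O2 form a chain, with silicon at one end and oxygen at the other. The product is a silyl imidate. In it, O2 bears Si9, C8-O2 drops to a single bond and N3-C8 rises to a double bond, leaving N3 with the methyl group as its one substituent beyond C8. The methyl group on N3 and the aryl ring on C8 stand on the same side of that double bond. Gas phase, electronic energies, barriers from the reactant at its lowest located minimum; the geometries come from B3LYP-D3(BJ)/def2-SVP. At B3LYP-D3(BJ)/def2-SVP this step's barrier is 10.7 kcal/mol, at B3LYP-D3(BJ)/def2-TZVP 10.1 kcal/mol: a move by -0.6 kcal/mol. Its class, 185 steps computed alike, has a median of -0.5 kcal/mol for that change, with eight of ten from -0.9 kcal/mol to -0.2 kcal/mol: this step lies inside that span. For a next step computed alike expect the barrier at B3LYP-D3(BJ)/def2-TZVP within 0.4 kcal/mol of its barrier at B3LYP-D3(BJ)/def2-SVP plus the class's median: eight of ten or more of the counted steps lay inside. Two distances for this step: 0.6 kcal/mol between its barriers at B3LYP-D3(BJ)/def2-SVP and at B3LYP-D3(BJ)/def2-TZVP as they stand, 0.1 kcal/mol once the median is added (10.2 kcal/mol): the latter is within the allowance. The 185 steps counted include this step.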